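`C[C:7](C)=[CH2:1].C[C:2](C)=[NH:4]`

Two bonds have to be made here, C2-C1 and N4-C7. The alkene is `C[C:7](C)=[CH2:1]` and the imine is `C[C:2](C)=[NH:4]`. The methylene carbon C1 of the alkene goes to the imine carbon C2. The nitrogen N4 goes to C7, the alkene carbon that carries two methyl groups. As these links close, C7-C1 drops to a single bond and C2-N4 drops to a single bond as well. No bond is cut outright. The product is `C[C:2]1(C)[NH:4][C:7](C)(C)[CH2:1]1`, a saturated ring of four atoms with one nitrogen in it, and each of the two carbons next to that nitrogen bears a pair of methyl groups.

At the saddle point the reacting atoms C1, C2, N4 and C7 form a ring of four atoms. That leaves a few plain questions for anyone who wants to know what this ring closure costs. How high is the barrier? Where on the way does the top lie? How do the two new bonds stand at the reactant end of the path, and how at the product end? Do the four bonds change in one go, or does the path have separate parts?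

Two conventions come before any number. On the energies, what follows is electronic energy at B3LYP-D3(BJ)/def2-SVP in the gas phase wherever nothing else is named, with each barrier counted from the complex of the two partners. On the bonds, the bond orders are of Wiberg's kind, in the IAO basis.

Start at the reactant end and look at the two gaps that must close, from C1 to C2 and from N4 to C7. In the computed path, at 1% of the stretch of the path in which the bonds change the electronic energy at B3LYP-D3(BJ)/def2-SVP in the gas phase is 51.7 kcal/mol above the complex of the two partners, with C2-C1 at 2.25 Å (bond order 0.06), N4-C7 at 2.23 Å (0.04).

The next thing to look for is the top of the hill. The calculation locates it as follows: the transition state comes at 25% of the stretch of the path in which the bonds change. Seen from the bonds, judged by how far the bond changes have come, the transition state is early. The cost of getting there is a 65.7 kcal/mol barrier in electronic energy above the complex of the two partners at B3LYP-D3(BJ)/def2-SVP in the gas phase. A single-point energy on the same geometry yields a 66.5 kcal/mol barrier in electronic energy above the complex of the two partners at ωB97M-V/def2-TZVP//B3LYP-D3(BJ)/def2-SVP in the gas phase.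

Now the course of the two new bonds beyond the top. For the carbon-carbon link, C2-C1 reaches half of its change at 31% of the stretch of the path in which the bonds change. For the link from nitrogen, N4-C7 reaches half of its change at 34% of that stretch. As for the shape of the whole event, along the path the bonds change in one stage.

What remains is the product end, where the four-membered ring of the azetidine is closing and the same two distances are again the thing to watch. There, at 94% of the stretch of the path in which the bonds change the electronic energy at B3LYP-D3(BJ)/def2-SVP in the gas phase is 12.0 kcal/mol above the complex of the two partners, with C2-C1 at 1.69 Å (bond order 0.93), N4-C7 at 1.70 Å (0.89).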